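Two bonds have to form and one has to break in `C[Si](C)(C)CC[C:9]#[CH:3].C[S:2][OH:7]>>C[Si](C)(C)CC/[CH:9]=[CH:3]/[S@:2](C)=[O:7]`: C9-H7 and C3-S2 form, and O7-H7 breaks. C9-C3 is a triple bond on the left and a double bond on the right. As drawn, from left to right, this step is a syn addition of a sulfenic acid to an alkyne over five centres, giving the vinyl sulfoxide. Partner A is `[CH:3]#[C:9]CC[Si](C)(C)C`, which bears C3 and C9, and partner B is `C[S:2][OH:7]`, which bears S2, H7 and O7. C3 is the terminal carbon of the alkyne and carries its own hydrogen; C9 carries a chain of two methylene groups that ends at the trimethylsilyl group. S2 carries a methyl group and O7, and H7 sits on O7. So H7 has to pass from O7 to C9, S2 has to bond to C3, and O7 stays on S2, drawn with a double bond in the product.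

What has to be known first? Do these changes happen in a single passage, or does an intermediate stand between them? The path runs in one stage. The next thing to ask is what the saddle point looks like. The optimised structure has C9-H7 at 1.44 Å and C3-S2 at 2.35 Å and O7-H7 at 1.17 Å at the transition state. Those lengths need their end points for scale. The path starts with an O7-H7 distance of 0.98 Å at the reactant end of the path. It ends with a C9-H7 distance of 1.10 Å at the product end of the path and a C3-S2 distance of 1.81 Å.

A measure of progress comes next: the bond orders are of Wiberg's kind, in the IAO basis, at B3LYP-D3(BJ)/def2-SVP. How far has each bond come? Measured that way, C9-H7 has covered 38% of the way to its product bond order at the transition state, C3-S2 has covered 46% of the way to its product bond order, and O7-H7 has covered 39% of the way to its product bond order. Does that place the saddle point near either end? The transition state is central, and the structure has a synchronicity of 0.94 at the transition state. What of the two bonds to H7? Along the path O7-H7 and C9-H7 change together, and O7-H7 and C9-H7 are about equally far along at the transition state. Which atoms carry the motion across the saddle point? The structure has a single imaginary frequency of 1026i cm-1. C9-H7 makes up 54% of the stretching of the three forming and breaking bonds in the imaginary mode, O7-H7 makes up 45% of the stretching of the three forming and breaking bonds in the imaginary mode, and C3-S2 makes up 1% of the stretching of the three forming and breaking bonds in the imaginary mode.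

Which partner gives electrons? The frontier orbitals are one place to look. The gap from the HOMO of partner A to the LUMO of partner B at B3LYP-D3(BJ)/def2-SVP, 7.1 eV, and the gap from the HOMO of partner B to the LUMO of partner A at B3LYP-D3(BJ)/def2-SVP, 7.0 eV, are about the same.

Any talk of cost needs a convention: barriers are counted from the complex of the two partners; unless something else is named they are given in free energy (low modes after Grimme, 1 atm), in the gas phase, at ωB97M-V/def2-TZVP//B3LYP-D3(BJ)/def2-SVP. How high is the barrier, and how much does the figure move between methods? In the calculation, one set of structures, the saddle point and the minima on both sides as optimised at B3LYP-D3(BJ)/def2-SVP, gives a barrier in free energy (low modes after Grimme, 1 atm) above the complex of the two partners in the gas phase of 18.7 kcal/mol at B3LYP-D3(BJ)/def2-SVP, 19.0 kcal/mol at B3LYP-D3(BJ)/6-31G(d), 22.4 kcal/mol at M06-2X/def2-TZVP, 14.2 kcal/mol at PBE0-D3(BJ)/def2-TZVP and 21.5 kcal/mol at ωB97M-V/def2-TZVP. What does bending each partner into shape cost? The electronic distortion energy of partner B at B3LYP-D3(BJ)/def2-SVP in the gas phase, 20.7 kcal/mol, is larger than that of partner A, 18.2 kcal/mol. What comes back once the distorted partners meet? The calculation finds an electronic interaction energy of -30.6 kcal/mol between the two distorted partners at the transition state at B3LYP-D3(BJ)/def2-SVP in the gas phase. Where does the step end? The vinyl sulfoxide lies at the end of the path, with a -19.9 kcal/mol reaction energy between the minima at the two ends of the path, in free energy (low modes after Grimme, 1 atm) at ωB97M-V/def2-TZVP//B3LYP-D3(BJ)/def2-SVP in the gas phase.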